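`C[C@@:2]1(c2cccc(Cl)c2)[CH2:3][C:5](=O)[O:6]1`

A methyl group and a meta-chlorophenyl ring sit on C2, two hydrogens sit on C3, and a carbonyl oxygen sits on C5 in `C[C@@:2]1(c2cccc(Cl)c2)[CH2:3][C:5](=O)[O:6]1>>C[C:2](c1cccc(Cl)c1)=[CH2:3].O=[C:5]=[O:6]`. As drawn, from left to right, this step is a loss of carbon dioxide from a beta-lactone ([2+2] cycloreversion to an alkene).

What stands on the left? The reactant `C[C@@:2]1(c2cccc(Cl)c2)[CH2:3][C:5](=O)[O:6]1` is a single molecule with a four-membered ring of three carbons and one oxygen. C2 bears four different groups: the methyl group, the aryl ring, O6 and C3, and it is drawn as a stereocentre. C3 is a methylene carbon between C2 and C5. C5 is the carbonyl carbon, bonded to C3 and O6.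

What stands on the right? There are two separate molecules. The first, `[CH2:3]=[C:2](C)c1cccc(Cl)c1`, is an alkene: C2 carries the methyl group and the aryl ring, and C3 is its methylene end. The second, `O=[C:5]=[O:6]`, is carbon dioxide, built from C5, O6 and the carbonyl oxygen.

Which bonds differ between the two sides? C3-C5 breaks, and C2-O6 breaks. C2-C3 rises to a double bond. O6-C5 rises to a double bond. The ring is gone on the product side, and C2, now an alkene carbon, is drawn with no stereocentre.

Both levels are run on one set of geometries, from B3LYP-D3(BJ)/def2-SVP; reaction energies are differences between the separate, relaxed molecules of the two sides; the comparison is of electronic energies in the gas phase.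

This step's reaction energy reads -9.3 kcal/mol at M06-2X/def2-TZVP and -7.1 kcal/mol at ωB97M-V/def2-TZVP: the reaction energy shifts by +2.2 kcal/mol.

Over 172 counted steps of this class, the median shift is +1.9 kcal/mol, with eight of ten between +1.2 kcal/mol and +2.3 kcal/mol; among those counted, this step lies inside that span.

On a further step of the class, its reaction energy at M06-2X/def2-TZVP plus 1.9 kcal/mol stands for the one at ωB97M-V/def2-TZVP, give or take 0.7 kcal/mol, as far as that span reaches from the median; what the margin covers is the shift's spread among the counted steps, not the error of either level.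

For this step the rule yields -9.3 kcal/mol plus 1.9 kcal/mol, that is -7.4 kcal/mol, against -7.1 kcal/mol at ωB97M-V/def2-TZVP; the difference, 0.3 kcal/mol, is inside the margin; if the 1.9 kcal/mol is left out, the gap comes to 2.2 kcal/mol.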